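Let us put the pair on the board, structures first. The isopropoxy member is `CC(=O)/[CH:4]=[N+:6](/C)[O-:2].CC(C)O[CH:5]=[CH2:7]>>CC(=O)[C@H:4]1[N:6](C)[O:2][CH2:7][C@H:5]1OC(C)C`, and the methoxymethyl member is `CC(=O)/[CH:4]=[N+:6](/C)[O-:2].COC[CH:5]=[CH2:7]>>COC[C@H:5]1[C@@H:4](C(C)=O)[N:6](C)[O:2][CH2:7]1`. Both start from the same nitrone, `CC(=O)/[CH:4]=[N+:6](/C)[O-:2]`, with an acetyl group on C4. On the alkene, the isopropoxy group sits on C5 through its oxygen, while in the other member a methylene group stands between C5 and the ether oxygen. So the one change lies on an atom that gains a bond: C4-C5 forms, O2-C7 forms, and a ring of five atoms closes.

The forecaster reasoned that the acetyl group would pull electron density out of the nitrone. It expected the decisive donation to run from the filled pi orbital of the alkene into the empty orbital of the dipole. The lone pair of an oxygen on C5 should lift that filled orbital. The forecaster judged that an oxygen one methylene away from C5 could give no such help. The forecaster concluded that the isopropoxy member would have the lower barrier, and it guessed a size for the gap.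

For the energies that come next, unless something else is named, barriers are counted from the separated molecules and given in electronic energy, in the gas phase, at ωB97M-V/def2-TZVP//B3LYP-D3(BJ)/def2-SVP. Each member's transition state is the exo one; the endo paths are not compared here. The blind forecast that the isopropoxy member would have the lower barrier does not hold: the barrier in electronic energy above the separated molecules at ωB97M-V/def2-TZVP//B3LYP-D3(BJ)/def2-SVP in the gas phase for the methoxymethyl member, 12.0 kcal/mol, is lower than that for the isopropoxy member, 21.5 kcal/mol. On the size of the gap, the blind forecast of 4.0 kcal/mol for the gap by which the isopropoxy member would lie below the other, both barriers taken in electronic energy above the separated molecules at ωB97M-V/def2-TZVP//B3LYP-D3(BJ)/def2-SVP in the gas phase, came out 13.5 kcal/mol too large. With the isopropoxy group on C5 in place of the methoxymethyl group, the barrier in electronic energy above the separated molecules at ωB97M-V/def2-TZVP//B3LYP-D3(BJ)/def2-SVP in the gas phase of the isopropoxy member lies 9.5 kcal/mol above that of the methoxymethyl member. Next to these on the board we write that the barrier in electronic energy above the separated molecules at B3LYP-D3(BJ)/def2-SVP in the gas phase for the methoxymethyl member, 6.2 kcal/mol, is lower than that for the isopropoxy member, 15.9 kcal/mol.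

Where does the step end? Both members end in a ring holding C4, C5, C7, O2 and N6. The reaction energy in electronic energy between the separate, relaxed molecules of the two sides at ωB97M-V/def2-TZVP//B3LYP-D3(BJ)/def2-SVP in the gas phase for the isopropoxy member, -30.1 kcal/mol, is higher than that for the methoxymethyl member, -34.7 kcal/mol.

Now we look at the two saddle points. We need one convention here: the bond orders are of Wiberg's kind, in the IAO basis and the charges are IAO charges, at B3LYP-D3(BJ)/def2-SVP. The transition state is central in both members. We take C4-C5 to begin with, the bond at the atom that carries the change. The two members are about the same in the C4-C5 distance and the charge on O2, all at the transition state. The charges on the alkene carbons come next. We stay with the atom that carries the change: the charge on C5 at the transition state of the methoxymethyl member, -0.17 e, is more negative than that at the transition state of the isopropoxy member, 0.04 e. At the methylene end of the alkene, the charge on C7 at the transition state of the isopropoxy member, -0.25 e, is more negative than that at the transition state of the methoxymethyl member, -0.21 e. Now the evenness of the two bonds, taken in the methoxymethyl member: O2-C7 and C4-C5 are about equally far along at the transition state of the methoxymethyl member. That leaves O2-C7 itself, the bond at the methylene end. O2-C7 at the transition state of the isopropoxy member, 1.95 Å, is shorter than that bond at the transition state of the methoxymethyl member, 2.03 Å. Does the O2-C7 distance at the transition state go along with the barrier in this pair?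

In this pair the lower barrier in electronic energy above the separated molecules at ωB97M-V/def2-TZVP//B3LYP-D3(BJ)/def2-SVP in the gas phase goes with the longer O2-C7 distance at the transition state.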